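`C/[N:7]=[C:2](C)\[C:6](O)=[CH:9]\O`

One bond has to be made in this step, C9-N7, and none has to be broken. In the reactant `C/[N:7]=[C:2](C)\[C:6](O)=[CH:9]\O` the imine nitrogen N7 is doubly bonded to C2, C2 carries a methyl group and is singly bonded to C6, and C6 bears a hydroxyl group and is doubly bonded to C9, which carries the second hydroxyl group. N7 and C9 are thus the two ends of a chain of four atoms. When the new bond C9-N7 closes, the multiple bonds along the chain are redrawn. C2-N7 drops to a single bond, C6-C2 rises to a double bond, and C6-C9 drops to a single bond. The product `C[N:7]1[C:2](C)=[C:6](O)[C@@H:9]1O` is a four-membered ring in which N7 keeps its methyl group and C9 has become a stereocentre bearing hydroxyl and hydrogen.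

At the saddle point the reacting atoms N7, C2, C6 and C9 form a ring of four atoms. This saddle point and the minima on both sides of it were optimised at B3LYP-D3(BJ)/def2-SVP in the gas phase; every other level discussed below is a single point on those geometries. Two questions are open. How high is the climb to the saddle point? And how far does the answer depend on the level at which the energy is evaluated?

As a convention for what comes next, energies are given in electronic energy at B3LYP-D3(BJ)/def2-SVP in the gas phase, unless something else is named, and a barrier is counted from the minimum at the reactant end of the path. For the ring closure the geometry's own level yields a barrier of 47.0 kcal/mol in electronic energy above the minimum at the reactant end of the path at B3LYP-D3(BJ)/def2-SVP in the gas phase. The single points at the next level furnish a barrier of 47.1 kcal/mol in electronic energy above the minimum at the reactant end of the path at B3LYP/def2-SVP//B3LYP-D3(BJ)/def2-SVP in the gas phase. The remaining level of the set returns a barrier of 48.1 kcal/mol in electronic energy above the minimum at the reactant end of the path at ωB97M-V/def2-TZVP//B3LYP-D3(BJ)/def2-SVP in the gas phase.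

The reaction energies form a separate matter. Between reactant and ring product the calculation finds a 17.2 kcal/mol reaction energy in electronic energy between the minima at the two ends of the path at B3LYP-D3(BJ)/def2-SVP in the gas phase. Next comes a 16.8 kcal/mol reaction energy in electronic energy between the minima at the two ends of the path at B3LYP/def2-SVP//B3LYP-D3(BJ)/def2-SVP in the gas phase. The last entry is a 14.3 kcal/mol reaction energy in electronic energy between the minima at the two ends of the path at ωB97M-V/def2-TZVP//B3LYP-D3(BJ)/def2-SVP in the gas phase.

What remains is the size of each shift in the barrier against the geometry's own level, taken in the same sequence of levels. For this saddle point, going from B3LYP-D3(BJ)/def2-SVP to B3LYP/def2-SVP//B3LYP-D3(BJ)/def2-SVP, in electronic energy in the gas phase, moves the barrier, counted from the minimum at the reactant end of the path, by 0.2 kcal/mol, which counts as about the same. For the other single-point level, going from B3LYP-D3(BJ)/def2-SVP to ωB97M-V/def2-TZVP//B3LYP-D3(BJ)/def2-SVP, in electronic energy in the gas phase, raises the barrier, counted from the minimum at the reactant end of the path, by 1.1 kcal/mol.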